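Exam question: follow the step `CO[C:8](=O)[C@@:5]1(C)[CH:1]=[CH:9][C:6](CC#N)=[CH:7]1>>CO[C:8](=O)[C@H:7]1[C:5](C)=[CH:1][CH:9]=[C:6]1CC#N` along its path from the reactant end to the product end, and give its barrier.

Answer: the bond C8-C7 has to be made and the bond C8-C5 has to be broken. The step drawn here, read from left to right, is a [1,5]-sigmatropic shift of an acyl group around a cyclopentadiene ring.

The ring of the reactant holds five carbon atoms. C5 carries the methyl group and the ester group, and C8 is the carbonyl carbon of that ester group. C7 is the ring neighbour of C5 and bears one hydrogen atom, while C6 bears the cyanomethyl group. In the reactant as drawn, the ring double bonds are C9-C1 and C7-C6. In the product as drawn, C7 carries the ester group and its hydrogen atom, C5 keeps its methyl group, and the ring double bonds are C5-C1 and C6-C9. C5-C1 rises to a double bond, and so does C6-C9. C7-C6 drops to a single bond, and so does C9-C1. The ester group is drawn alike on both sides, and so is the cyanomethyl group on C6. The ester carbon C8 thus moves from one ring atom to its neighbour.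

Energies are given in electronic energy at B3LYP-D3(BJ)/def2-SVP in the gas phase, unless something else is named, and a barrier is counted from the minimum at the reactant end of the path, and bond orders are Wiberg bond orders in the IAO basis.

The atom to watch along the path is C8, with its distances to C7 and C5. Once 1% of the stretch of the path in which the bonds change lies behind, the electronic energy at B3LYP-D3(BJ)/def2-SVP in the gas phase has come to 9.4 kcal/mol above the minimum at the reactant end of the path; C8-C7 measures 2.27 Å (bond order 0.05), C8-C5 measures 1.57 Å (0.86).

Where does the transition state lie? The transition state comes at 55% of the stretch of the path in which the bonds change.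

How far have the pair C8-C7 and C8-C5 changed there in bond order? At the transition state the two forming and breaking bonds stand, on average, at 48% of their change in bond order; under 40% counts as early and over 60% as late, so it is central; the per cent of the stretch measures something else, the place on the way.

How high does the path stand at the transition state? The calculation gives a barrier of 28.2 kcal/mol at B3LYP-D3(BJ)/def2-SVP in the gas phase, in electronic energy, above the minimum at the reactant end of the path. Beside it stands a barrier of 31.0 kcal/mol at ωB97M-V/def2-TZVP//B3LYP-D3(BJ)/def2-SVP in the gas phase, in electronic energy, above the minimum at the reactant end of the path.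

The path has a single stage.

The bonds to read once more are C8-C7 and C8-C5. Once 98% of the stretch of the path in which the bonds change lies behind, the electronic energy at B3LYP-D3(BJ)/def2-SVP in the gas phase has come to 5.1 kcal/mol above the minimum at the reactant end of the path; C8-C7 measures 1.56 Å (bond order 0.88), C8-C5 measures 2.28 Å (0.05).

From the point at 98% of that stretch the energy has 10.9 kcal/mol yet to fall to the minimum at the product end of the path. The step comes out with a reaction energy of -5.8 kcal/mol at B3LYP-D3(BJ)/def2-SVP in the gas phase, in electronic energy, between the minima at the two ends of the path.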